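`N#C[C:5]1=[C:4](C#N)[C@:3]2(c3ccc(F)cc3)[CH:1]=[CH:9][C@H:2]1[CH2:11][CH2:8]2`

First the drawing. C3 carries the fluorophenyl group and has no hydrogen. C2 carries one hydrogen. Both are bridgeheads, tied to each other by three two-carbon bridges. C4 sits next to C3 and C5 sits next to C2. Each of these two carries a cyano group, and they are joined by a double bond. C1 and C9 make the other double bond, with one hydrogen on each. C8 and C11 are plain methylene carbons, with C8 on C3 and C11 on C2.

Now the step itself: `N#C[C:5]1=[C:4](C#N)[C@:3]2(c3ccc(F)cc3)[CH:1]=[CH:9][C@H:2]1[CH2:11][CH2:8]2>>N#C[c:5]1[c:4](C#N)[c:3](-c2ccc(F)cc2)[cH:1][cH:9][cH:2]1.[CH2:11]=[CH2:8]`.

As drawn, from left to right, this step is a retro-Diels-Alder loss of an alkene from a bicyclooctadiene to an arene.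

Two bonds break, C3-C8 and C2-C11. C8 and C11 leave as ethylene. The ring through C1, C9, C2, C5, C4 and C3 stays behind as a benzene ring.

Next, what one would expect from these structures. The forecaster reasoned that the gain of the benzene ring would be a strong drive. It concluded that the transition state should be early. The forecaster reasoned that the fluorophenyl group and the dicyano alkene would stabilise radical or partial charge character on C3. C3-C8 should then stretch ahead of C2-C11. The forecaster expected one continuous stage with no intermediate. It reasoned that the benzene ring and the cyano groups would lower the cost of the climb.

Now the path, and I need a scale first. What follows is electronic energy at B3LYP-D3(BJ)/def2-SVP in the gas phase wherever nothing else is named, with each barrier counted from the minimum at the reactant end of the path. For the bonds, the bond orders are of Wiberg's kind, in the IAO basis and the charges are IAO charges.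

I pick one point on the way up and read C3-C8 and C2-C11 there. 27% into the stretch of the path in which the bonds change, the electronic energy at B3LYP-D3(BJ)/def2-SVP in the gas phase stands at 22.6 kcal/mol above the minimum at the reactant end of the path; C3-C8 is 2.03 Å long (bond order 0.64), C2-C11 is 1.80 Å long (0.76).

Where does the transition state lie? The transition state lies at 46% of the stretch of the path in which the bonds change. The blind forecast that the transition state would be early does not hold: judged by how far the bond changes have come, the transition state is central.

I commit to the height of the saddle next. The calculation finds a barrier of 28.1 kcal/mol in electronic energy above the minimum at the reactant end of the path at B3LYP-D3(BJ)/def2-SVP in the gas phase. Beside it stands a barrier of 35.0 kcal/mol in electronic energy above the minimum at the reactant end of the path at ωB97M-V/def2-TZVP//B3LYP-D3(BJ)/def2-SVP in the gas phase. As for the height, the blind forecast of 33.0 kcal/mol for the barrier in electronic energy above the minimum at the reactant end of the path at B3LYP-D3(BJ)/def2-SVP in the gas phase was 4.9 kcal/mol too high.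

Do the two breaking bonds change together or one after the other? C3-C8 is half changed at 42% of the stretch of the path in which the bonds change, and C2-C11 is half changed at 48% of that stretch. The blind forecast that C3-C8 would change before C2-C11 along the path has the numbers leaning in its favour: they put C3-C8 ahead, though not by enough on every measure for a firm call. The forecast that the path would run in one stage holds: along the path the bonds change in one stage.

Past the saddle I read C3-C8 and C2-C11 again. 98% into the stretch of the path in which the bonds change, the electronic energy at B3LYP-D3(BJ)/def2-SVP in the gas phase stands at 8.4 kcal/mol above the minimum at the reactant end of the path; C3-C8 is 2.64 Å long (bond order 0.05), C2-C11 is 2.59 Å long (0.06). At 98% of that stretch the path is not yet at its end: the energy there lies 13.8 kcal/mol above the minimum at the product end of the path. The calculation gives a reaction energy of -5.4 kcal/mol in electronic energy between the minima at the two ends of the path at B3LYP-D3(BJ)/def2-SVP in the gas phase.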